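Question: which bonds change when the nitrone and the unsaturated aldehyde of `C=CC[N+:3](=[CH2:8])[O-:2].CC/[CH:7]=[CH:5]/C=O>>C=CC[N:3]1[CH2:8][C@@H:7](CC)[C@H:5](C=O)[O:2]1` combine, and how high is the barrier of this step?

C8-C7 and O2-C5 have to be made, and these are the two bonds that form. Nothing has to be broken outright: every pair of atoms bonded in the reactants is still bonded in the product. C8-N3 drops to a single bond, and C7-C5 drops to a single bond. N3-O2 is drawn as a single bond on both sides of the arrow.

Take the nitrone. N3 carries the allyl group, a double bond to the methylene end C8 and a single bond to O2; N3 bears a formal positive charge and O2 a formal negative charge. The atoms O2, N3 and C8 make a chain, and both ends of that chain take up a new bond. The other reactant has a trans double bond between C7 and C5. C7 bears the ethyl group and C5 bears the formyl group. The carbon-oxygen double bond of the formyl group and the terminal double bond of the allyl group are drawn unchanged in the product, so neither takes part.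

The drawing also gives the orientation of the addition: the methylene end C8 joins C7, the carbon with the ethyl group, and O2 joins C5, the carbon with the formyl group. Reading around the product, the ring runs N3, C8, C7, C5, O2 and back to N3, a five-membered ring that holds the nitrogen-oxygen bond. The product bears no formal charges, N3 keeps the allyl group, and C7 and C5 are stereocentres.

The transition state of this step is exo, with the formyl group s-cis to the reacting C7-C5 double bond, and its reacting atoms form a ring of five atoms.

No structure was relaxed in a solvent: each number there rests on single points at the gas-phase geometries and is set against the gas phase; energies are electronic, at B3LYP-D3(BJ)/def2-SVP, the barrier counted from the complex of the two partners; 0.5 kcal/mol or less counts as about the same. The calculation finds a barrier of 11.0 kcal/mol in the gas phase. In kcal/mol, acetonitrile moves the barrier up 0.5 in the conductor-like model and 0.0 in SMD, toluene up 0.3 and up 0.1: none by more than 0.5, so all four count as about the same as in the gas phase. The charges are IAO charges. The labelled atoms are N3, O2 and C8 of the nitrone and C7 and C5 of the unsaturated aldehyde, and at them C8-C7 and O2-C5 form and C8-N3 and C7-C5 drop to single bonds, with N3-O2 drawn single on both sides. At the transition state the labelled atoms bear 0.24 e less charge, signs aside, than at the reactant end of the path. Of every 100 of the 7,221 steps computed alike whose labelled atoms bear over 0.10 e less charge, signs aside, at the transition state, acetonitrile in the conductor-like model lowers the barrier in 31, leaves it about the same in 37 and raises it in 32: this step is one of the 37 with about the same barrier; in SMD acetonitrile leaves this step's barrier about the same.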